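Take a look at the drawing and start with what sits around the ring: `CC(=O)C[C@:8]1([F:7])[N:2]=[N:4]1>>CC(=O)C[C:8][F:7].[N:2]#[N:4]`. The reactant holds a three-membered ring of one carbon and two nitrogens. C8 is the ring carbon, and it bears two groups: the fluorine F7 and a methylene that links it to an acetyl group. N2 and N4 carry no substituents, and a double bond joins them.

The step drawn here, read from left to right, is a loss of dinitrogen from a diazirine to a carbene.

What has to change? Two bonds break, C8-N2 and C8-N4. The nitrogen pair leaves as dinitrogen, drawn with a triple bond, and C8 stays behind with F7 and the side chain. So you have two questions to ask of the ring bonds: how long is each at the transition state, and how far has each come?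

Begin with the lengths. The ring starts from a C8-N2 distance of 1.44 Å at the reactant end of the path, beside a C8-N4 distance of 1.44 Å. The calculation then has lengths of 2.02 Å for C8-N2 and 1.73 Å for C8-N4 at the transition state.

Lengths are one measure, and bond orders are another. Here, by bond order is meant the Wiberg bond order in the IAO basis, by charge the IAO charge, at B3LYP-D3(BJ)/def2-SVP. The optimised saddle point has a C8-N2 bond order of 0.53 at the transition state, next to a C8-N4 bond order of 0.66. In terms of progress, C8-N2 has made 45% of its change in bond order, and C8-N4 has made 32% of its change in bond order. On average the two breaking bonds stand at 39% of their change in bond order.

Where between reactant and product does that put us? This is an early transition state. And how many stages are there on the way? The path has a single stage.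

What about the carbon that stays behind? The calculation has C8 with a charge of 0.42 e at the reactant end of the path and C8 with a charge of 0.22 e at the transition state. Its bond to fluorine comes out with a C8-F7 bond order of 1.04.

Turn now to the energies: unless the sentence names something else, read every energy as electronic energy at ωB97M-V/def2-TZVP on geometries from B3LYP-D3(BJ)/def2-SVP in the gas phase and every barrier as measured from the minimum at the reactant end of the path. How high is the pass? Reaching the saddle point costs a 37.4 kcal/mol barrier in electronic energy above the minimum at the reactant end of the path at ωB97M-V/def2-TZVP//B3LYP-D3(BJ)/def2-SVP in the gas phase.

And where does the step end? The far end of the path, with the carbene and dinitrogen apart, comes with a reaction energy of 5.6 kcal/mol in electronic energy between the minima at the two ends of the path at ωB97M-V/def2-TZVP//B3LYP-D3(BJ)/def2-SVP in the gas phase.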